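One reactant, `[CH2:1]=[C:8](C)[CH2:4][NH:7][C:2](C)=O`, and two channels out of it. Reading the drawing: C2 is the carbonyl carbon, bonded to a methyl group, the oxygen and N7. N7 also carries a saturated methylene carbon, and that carbon is bonded to C8, the alkene carbon with the methyl group. The two channels share these labels, and each adds one of its own: C1 is the terminal alkene carbon in channel 1, C4 is the saturated methylene carbon in channel 2.

Channel 1 as drawn: `C[C:2](=O)[NH:7]C[C:8](C)=[CH2:1]>>C[C:2](=O)[CH2:1][C:8]1(C)C[NH:7]1`. Two bonds form, C2-C1 and N7-C8; N7-C2 breaks; C8-C1 drops to a single bond. N7 and C8 are both bonded to the saturated methylene carbon, so the new N7-C8 bond closes a three-membered ring in the product, `C[C:2](=O)[CH2:1][C:8]1(C)C[NH:7]1`. In that one molecule the carbonyl carbon C2 is bonded to C1.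

Channel 2 as drawn: `C=[C:8](C)[CH2:4][NH:7][C:2](C)=O>>[NH:7]=[CH2:4].C=[C:8](C)[C:2](C)=O`. One bond forms, C2-C8; two break, C4-C8 and N7-C2; C4-N7 rises to a double bond. The product side holds two molecules, `C=N` and `C=[C:8](C)[C:2](C)=O`. In the second of these, C8 keeps its alkene double bond and carries C2.

Put side by side: N7-C2 breaks on both channels, and C2 forms a new bond to a carbon of the alkene unit. That carbon is C1 in channel 1 and C8 in channel 2. In channel 1 the saturated methylene carbon stays bonded to C8; in channel 2 that bond is C4-C8, and it breaks. At each saddle point the reacting atoms form a ring of four atoms: C2, N7, C8 and C1 in channel 1; C2, C8, C4 and N7 in channel 2.

Open questions. How far has each bond come at each saddle point? Which channel has the lower barrier? What sets the two transition states apart?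

For how far each bond has come, the bond orders are of Wiberg's kind, in the IAO basis, at B3LYP-D3(BJ)/def2-SVP on the data set's geometries. Take channel 1: C2-C1 has made 62% of its change in bond order at the transition state of channel 1, N7-C8 has made 49% of its change in bond order, and N7-C2 has made 39% of its change in bond order. The three forming and breaking bonds have made 50% of their change in bond order on average. Take channel 2: C2-C8 has made 52% of its change in bond order at the transition state of channel 2, C4-C8 has made 60% of its change in bond order, and N7-C2 has made 49% of its change in bond order. The three forming and breaking bonds have made 54% of their change in bond order on average. Where do the two saddle points stand between their reactant and product pictures? The transition state is central in both channels.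

Now the energies: unless something else is named, an energy here is an electronic energy at B3LYP-D3/TZVP in the gas phase, and a barrier is counted from the reactant as the data set optimised it on its own. The energies are the RGD1 data set's own, at B3LYP-D3/TZVP; the set assigned each saddle point to its reaction with a trained classifier and reports no path followed from any of them at a DFT level; bond orders and charges are ours, at B3LYP-D3(BJ)/def2-SVP on the data set's geometries. How high are the two barriers? From channel 1 to channel 2 the barrier in electronic energy at B3LYP-D3/TZVP in the gas phase (above the reactant as the data set optimised it on its own) goes up by 23.1 kcal/mol, from 74.8 kcal/mol to 97.9 kcal/mol. Channel 1 has the lower barrier of the two channels told here.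

What sets the two transition states apart? N7-C2 is the breaking bond the channels share, which gives one direct comparison: the share of its change in bond order that N7-C2 has made at the transition state of channel 1, 39%, is smaller than that at the transition state of channel 2, 49%. Within channel 1, the new carbon-carbon bond and the breaking bond can be set beside each other: at the transition state of channel 1, C2-C1 is further along than N7-C2. On the two product sides, the reaction energy in electronic energy at B3LYP-D3/TZVP in the gas phase (between the molecules of the two sides, each as the data set optimised it on its own) on channel 2, 34.7 kcal/mol, is higher than that on channel 1, 28.2 kcal/mol. And the synchronicity of the two saddle points? The synchronicity at the transition state of channel 1, 0.88, is smaller than that at the transition state of channel 2, 0.94.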